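The bonds to be made and broken stand in the reaction as drawn, `CCS(=O)(=O)[N:4]=[S:5](CC)[CH2:8][CH3:2]>>[CH2:2]=[CH2:8].CCS(=O)(=O)[NH:4][S:5]CC`: H2-N4 forms, while H2-C2 and C8-S5 break. As drawn, from left to right, this step is a syn elimination of a sulfilimine over five centres, the nitrogen taking the beta hydrogen, giving an alkene and a sulfenamide. In the reactant `CC[S:5]([CH2:8][CH3:2])=[N:4]S(=O)(=O)CC`, S5 carries three substituents: N4 through a drawn double bond, an ethyl group that takes no part in the change, and the ethyl group made up of C8 and C2. C8 is the methylene carbon bonded to S5, and C2 is the terminal methyl carbon, with H2 among its three hydrogens. N4 bears an ethanesulfonyl group, whose sulfur carries two oxo groups and an ethyl group of its own. C2-C8 rises to a double bond, and these two carbons leave as ethene, `[CH2:2]=[CH2:8]`. New in the sulfenamide `CC[S:5][NH:4]S(=O)(=O)CC` is H2-N4: N4 now bears the former H2, the ethanesulfonyl group and S5 through a drawn single bond, and S5 bears N4 and one ethyl group. Barriers from the reactant at its lowest located minimum, in electronic energy, in the gas phase, on geometries optimised at B3LYP-D3(BJ)/def2-SVP. Between B3LYP-D3(BJ)/def2-SVP and ωB97M-V/def2-TZVP this step's barrier moves by +12.8 kcal/mol: from 21.2 kcal/mol to 34.0 kcal/mol. The median move among 95 steps of its class computed alike is +11.3 kcal/mol; eight of ten moves range from +9.9 kcal/mol to +12.2 kcal/mol: this step lies over the upper end of that span. For a next step of this class computed alike, add the class's median to its barrier at B3LYP-D3(BJ)/def2-SVP and allow 1.4 kcal/mol either way for the barrier at ωB97M-V/def2-TZVP: in the class itself that held for eight of ten or more of the steps. Taken as it is, this step's barrier at B3LYP-D3(BJ)/def2-SVP misses the one at ωB97M-V/def2-TZVP by 12.8 kcal/mol; the sum comes to 32.5 kcal/mol with the median, 1.5 kcal/mol away: outside the allowance. The 95 steps counted include this step.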